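On seeing `C[Si](C)(C)[C:1]#[N+:2][O-:5].CC(=O)[C:4]#[CH:3]>>CC(=O)[c:4]1[o:5][n:2][c:1]([Si](C)(C)C)[cH:3]1` the forecaster thought of the ring: a five-membered ring should close, and the step should be strongly exergonic.

I stop there and read the drawing for myself. The step drawn here, read from left to right, is a 1,3-dipolar cycloaddition of a nitrile oxide to an alkyne. Partner A is `C[Si](C)(C)[C:1]#[N+:2][O-:5]`, which bears C1, N2 and O5, and partner B is `[CH:3]#[C:4]C(C)=O`, which bears C3 and C4. I go through partner A atom by atom. C1 carries the trimethylsilyl group and a triple bond to N2. N2 carries the formal positive charge, and O5 on N2 carries the formal negative charge. Now partner B. C3 is the terminal alkyne carbon with its hydrogen, C4 is joined to the acetyl group, and a triple bond links the two. Neither partner has a ring, so the ring in the product is new. Two bonds must form: C1-C3 and O5-C4. I trace the product ring atom by atom: C1, N2, O5, C4, C3, and back to C1. The trimethylsilyl group stays on C1. The acetyl group stays on C4, and C3 keeps its hydrogen. No atom leaves: every atom of both partners is in the product. That fixes the connectivity, and I commit to it.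

I go back to the forecaster's reasoning now. The forecaster reasoned that a strongly exergonic step should have an early transition state. It expected both new bonds to be long there. The forecaster reasoned that the acetyl group would draw electron density from the alkyne and that C3 would become the electrophilic end. It reasoned that the trimethylsilyl group would be a weak donor and that the oxygen end would be the more electronegative site. It mistakenly concluded that C1 would be the nucleophilic end of partner A; in a nitrile oxide that end is the oxygen. The forecaster expected C1-C3 to be clearly engaged at the transition state and O5-C4 to be only loosely formed. The forecaster assumed that the acetyl group would bring the barrier down. It reasoned that the loss of freedom on reaching a tight cyclic transition state would add an entropic cost to the electronic barrier.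

Now I open the calculation. I want three things from it: the height of the climb, the two lengths, and the position on the path. I take them in that order, one at a time. Energies are given in free energy (harmonic, 1 M) at ωB97M-V/def2-TZVP//B3LYP-D3(BJ)/def2-SVP in the gas phase, unless something else is named, and a barrier is counted from the complex of the two partners. How high is the climb? The calculation gives a barrier in free energy (harmonic, 1 M) above the complex of the two partners at ωB97M-V/def2-TZVP//B3LYP-D3(BJ)/def2-SVP in the gas phase that comes to 24.2 kcal/mol. The blind forecast of 19.0 kcal/mol for the barrier in free energy (harmonic, 1 M) above the complex of the two partners at ωB97M-V/def2-TZVP//B3LYP-D3(BJ)/def2-SVP in the gas phase came out 5.2 kcal/mol too low. The step as a whole comes with a reaction energy of -60.4 kcal/mol in free energy (harmonic, 1 M) between the minima at the two ends of the path at ωB97M-V/def2-TZVP//B3LYP-D3(BJ)/def2-SVP in the gas phase.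

I turn to the geometry of the saddle point. The optimised structure has C1-C3 measuring 2.08 Å at the transition state. The forecast of 2.15 Å for C1-C3 came out 0.07 Å too long, which counts as a hit. I move to the oxygen end of the ring and find O5-C4 measuring 2.40 Å. The forecast of 2.55 Å for O5-C4 came out 0.15 Å too long, which counts as a hit. For scale I write down C1-C3 measuring 1.43 Å at the product end of the path, with O5-C4 measuring 1.35 Å.

What do the frontier orbitals look like? Partner A has the HOMO of partner A at -7.0 eV at B3LYP-D3(BJ)/def2-SVP and the LUMO of partner A at 0.0 eV at B3LYP-D3(BJ)/def2-SVP. Partner B has the HOMO of partner B at -7.4 eV at B3LYP-D3(BJ)/def2-SVP and the LUMO of partner B at -1.8 eV at B3LYP-D3(BJ)/def2-SVP. The gap from the HOMO of partner A to the LUMO of partner B at B3LYP-D3(BJ)/def2-SVP, 5.2 eV, is smaller than the gap from the HOMO of partner B to the LUMO of partner A at B3LYP-D3(BJ)/def2-SVP, 7.4 eV.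

How far have the bonds come at the saddle point? The bond orders are of Wiberg's kind, in the IAO basis and the charges are IAO charges, at B3LYP-D3(BJ)/def2-SVP. I read a C1-C3 bond order of 0.35 at the transition state and an O5-C4 bond order of 0.18. The bonds already present in the partners stand at an N2-O5 bond order of 1.44, a C1-N2 bond order of 2.10 and a C3-C4 bond order of 2.52. C1-C3 has covered 28% of the way to its product bond order, and O5-C4 has covered 16% of the way to its product bond order. On average the two forming bonds stand at 22% of their change in bond order. I note a synchronicity of 0.73 at the transition state. Charge moves as well: partner A has given up 0.06 e of charge at the transition state, and partner B has taken up 0.06 e of charge at the transition state. Along the path C1-C3 changes before O5-C4. Along the path the bonds change in one stage. The blind forecast that the transition state would be early holds: this is an early transition state.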